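Two bonds have to be made in `C[N+:8](=[CH2:2])[N-:5]C(=O)C(F)(F)F.COC(=O)O[CH:1]=[CH2:6]>>COC(=O)O[C@H:1]1[N:5](C(=O)C(F)(F)F)[N:8](C)[CH2:2][CH2:6]1`: C2-C6 and N5-C1. C2 is the methylene carbon on N8, and C6 is the methylene end of the alkene. N5 carries the trifluoroacetyl group, and C1 carries the oxygen of the methoxycarbonyloxy group. Nothing has to be broken outright: C2-N8 drops to a single bond, and C6-C1 drops to a single bond. The formal charges on N8 and N5 are gone in `COC(=O)O[C@@H:1]1[CH2:6][CH2:2][N:8](C)[N:5]1C(=O)C(F)(F)F`, whose five-membered ring holds C1, N5, N8, C2 and C6.

As drawn, from left to right, this step is a 1,3-dipolar cycloaddition of an azomethine imine to an alkene.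

The saddle point and the minima on both sides were optimised at B3LYP-D3(BJ)/def2-SVP, and the transition state has the exo shape. Two further levels, ωB97X-D/def2-SVP and ωB97X-D/def2-TZVP, are single points on those geometries. What barrier does this saddle point carry at each of the three levels? And what reaction energy goes with each?

Unless something else is named, an energy here is an electronic energy at B3LYP-D3(BJ)/def2-SVP in the gas phase and a barrier is counted from the separated molecules. For the geometry's own level, the calculation gives a 2.1 kcal/mol barrier above the separated molecules, in electronic energy at B3LYP-D3(BJ)/def2-SVP in the gas phase. The first of the single-point levels gives a 5.4 kcal/mol barrier above the separated molecules, in electronic energy at ωB97X-D/def2-SVP//B3LYP-D3(BJ)/def2-SVP in the gas phase. The second of them has an 11.3 kcal/mol barrier above the separated molecules, in electronic energy at ωB97X-D/def2-TZVP//B3LYP-D3(BJ)/def2-SVP in the gas phase.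

Now the reaction energies. The geometry's own level comes to a -47.3 kcal/mol reaction energy between the separate, relaxed molecules of the two sides, in electronic energy at B3LYP-D3(BJ)/def2-SVP in the gas phase. The first single-point level yields a -55.4 kcal/mol reaction energy between the separate, relaxed molecules of the two sides, in electronic energy at ωB97X-D/def2-SVP//B3LYP-D3(BJ)/def2-SVP in the gas phase. The second yields a -46.9 kcal/mol reaction energy between the separate, relaxed molecules of the two sides, in electronic energy at ωB97X-D/def2-TZVP//B3LYP-D3(BJ)/def2-SVP in the gas phase.

What, then, is the shift in the barrier for each single-point level, counted against the geometry's own level? For the first of them, in electronic energy in the gas phase, the change from B3LYP-D3(BJ)/def2-SVP to ωB97X-D/def2-SVP//B3LYP-D3(BJ)/def2-SVP raises the barrier, counted from the separated molecules, by 3.3 kcal/mol. For the second, in electronic energy in the gas phase, the change from B3LYP-D3(BJ)/def2-SVP to ωB97X-D/def2-TZVP//B3LYP-D3(BJ)/def2-SVP raises the barrier, counted from the separated molecules, by 9.2 kcal/mol.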